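Question: what does the step `c1c[c:1]([S@@+:5]([CH2-:7])[CH2:9][CH3:2])ccn1>>c1c[c:1]([S:5][CH3:7])ccn1.[CH2:9]=[CH2:2]` make and break, and what stands on each side of it?

H2-C7 has to be made, while H2-C2 and C9-S5 have to be broken. As drawn, from left to right, this step is an alpha',beta elimination of a free sulfonium ylide over five centres, the ylide carbon taking the beta hydrogen, giving an alkene and a sulfide.

The reactant, `[CH2-:7][S@@+:5]([CH2:9][CH3:2])[c:1]1ccncc1`, has a pyridine ring whose carbon C1, opposite the ring nitrogen, is bonded to S5. S5 bears a formal positive charge and two other carbons: C7, a methylene with a formal negative charge, and C9, the methylene of an ethyl group, whose methyl carbon C2 holds H2 among its three hydrogens. The two formal charges stand on neighbouring atoms, and the molecule as a whole is neutral. S5 is drawn with a defined configuration. H2 passes from C2 to C7. In the product `[CH3:7][S:5][c:1]1ccncc1`, C7 is a methyl carbon, and the neutral sulfide has S5 bonded to C1 and C7, with no formal charge and no drawn configuration at S5. C9 leaves S5 and, with C2, makes up the second product, the ethene `[CH2:9]=[CH2:2]`, in which C2-C9 rises to a double bond.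

The energies are electronic, in the gas phase; a reaction energy is the difference between the separate, relaxed molecules of the two sides; both levels are run on one set of geometries, from B3LYP-D3(BJ)/def2-SVP. This step's reaction energy reads -37.6 kcal/mol at B3LYP/def2-SVP and -31.2 kcal/mol at B3LYP-D3(BJ)/def2-SVP, a shift of +6.4 kcal/mol. For this class (50 counted steps), the shift has its median at +7.3 kcal/mol; +5.0 kcal/mol to +9.6 kcal/mol holds eight of ten; this step is among those counted and lies inside that span. On a further step of the class, add 7.3 kcal/mol to its reaction energy at B3LYP/def2-SVP to estimate the one at B3LYP-D3(BJ)/def2-SVP, usually to within 2.3 kcal/mol (how far that span reaches from its median); the margin tells how well the one level can stand in for the other in this class, not how accurate either is. This step by the rule: -37.6 kcal/mol plus 7.3 kcal/mol comes to -30.3 kcal/mol; at B3LYP-D3(BJ)/def2-SVP the calculation gives -31.2 kcal/mol, 0.9 kcal/mol away, inside the margin.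

How often such an estimate holds was counted on some computed cases of the class; for further cases it may hold less often.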